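How can one saddle point have several barriers, and what do I say when someone asks for the barrier of this step?

Let us take the drawing first: `C[CH2:5][OH:6].CC[N:3]=[C:4](C)C>>C[CH:5]=[O:6].CC[NH:3][CH:4](C)C`. On the left, C5 carries a methyl group, the oxygen O6 and two hydrogens, one of them H5, and O6 carries H6. In the partner molecule, N3 carries an ethyl group, C4 carries two methyl groups, and a double bond joins N3 to C4. Now compare the two sides. H5 ends on C4 and H6 ends on N3, so H5-C4 and H6-N3 form while H5-C5 and O6-H6 break. C5-O6 rises to a double bond, and C4-N3 drops to a single bond.

The step drawn here, read from left to right, is an uncatalysed transfer of two hydrogens from an alcohol to an imine.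

The open questions are about energy. How high does the path climb from the left side of the drawing to the right? Counted from which starting point, and in which kind of energy? If the geometries stay put and only the method changes, how far does the number move?

Let us settle the terms for what comes next: unless something else is named, barriers are counted from the separated molecules and given in electronic energy, in the gas phase, at ωB97M-V/def2-TZVP//B3LYP-D3(BJ)/def2-SVP. The calculation assigns this step a 27.6 kcal/mol barrier at ωB97M-V/def2-TZVP//B3LYP-D3(BJ)/def2-SVP in the gas phase, in electronic energy, above the separated molecules.

That is one number. Now keep every atom where the optimisation left it and change only the method used for the energy. Side by side, on the geometries optimised at B3LYP-D3(BJ)/def2-SVP, the saddle point's and those of the minima on both sides, the barrier in electronic energy above the separated molecules in the gas phase comes to 16.9 kcal/mol at B3LYP-D3(BJ)/def2-SVP, 26.0 kcal/mol at B3LYP/6-31G(d), 18.7 kcal/mol at B3LYP-D3(BJ)/6-31G(d), 24.6 kcal/mol at M06-2X/6-31G(d) and 27.6 kcal/mol at ωB97M-V/def2-TZVP. Each of those numbers belongs to the same saddle point, so each is quoted with its method.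

The method that produced the geometries serves as the yardstick for the next comparisons. For the first comparison, with B3LYP-D3(BJ)/def2-SVP as the reference, B3LYP/6-31G(d)//B3LYP-D3(BJ)/def2-SVP gives a barrier, counted from the separated molecules, that is 9.1 kcal/mol higher, in electronic energy in the gas phase. For the second, with B3LYP-D3(BJ)/def2-SVP as the reference, B3LYP-D3(BJ)/6-31G(d)//B3LYP-D3(BJ)/def2-SVP gives a barrier, counted from the separated molecules, that is 1.8 kcal/mol higher, in electronic energy in the gas phase. For the third, with B3LYP-D3(BJ)/def2-SVP as the reference, M06-2X/6-31G(d)//B3LYP-D3(BJ)/def2-SVP gives a barrier, counted from the separated molecules, that is 7.7 kcal/mol higher, in electronic energy in the gas phase.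

Last comes where the step leads. The step has a 1.3 kcal/mol reaction energy at ωB97M-V/def2-TZVP//B3LYP-D3(BJ)/def2-SVP in the gas phase, in electronic energy, between the minima at the two ends of the path. The calculation also finds a 2.8 kcal/mol reaction energy at B3LYP-D3(BJ)/def2-SVP in the gas phase, in electronic energy, between the minima at the two ends of the path.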